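Which bonds are new and which are gone in `C=C[C:1]#[N+:9][O-:5].C/[CH:8]=[N:3]/c1ccccc1>>C=C[C:1]1=[N:9][O:5][C@@H:8](C)[N:3]1c1ccccc1`?

The ring in which the bonds change has five atoms: C1, N9, O5, C8 and N3. As drawn, from left to right, this step is a 1,3-dipolar cycloaddition of a nitrile oxide to an imine.

The left side holds two molecules. The nitrile oxide `C=C[C:1]#[N+:9][O-:5]` has C1 triply bonded to N9, a formal positive charge on N9 and a formal negative charge on O5. The imine `C/[CH:8]=[N:3]/c1ccccc1` has a double bond between N3 and C8. A vinyl group sits on C1. C8 carries a methyl group and one hydrogen, N3 carries a phenyl group, and the methyl and phenyl groups are drawn trans across N3-C8.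

The right side holds one molecule, `C=C[C:1]1=[N:9][O:5][C@@H:8](C)[N:3]1c1ccccc1`, in which the five atoms make a closed ring and no atom bears a formal charge. Two bonds form: C1-N3 joins the nitrile carbon to the imine nitrogen, and O5-C8 joins the oxygen to the imine carbon. C1-N9, triple on the left, is drawn double on the right. N3-C8 drops to a single bond. C8 is a stereocentre on the right, drawn as one configuration.

Energies, geometries and harmonic frequencies alike come from B3LYP-D3(BJ)/def2-SVP, gas phase; the two reaction energies told here are taken between the separate, relaxed molecules of the two sides, as the product side's energy less the reactant side's; throughout this class two molecules become one; each species counts as an ideal gas at 1 atm, 298.15 K. For this step the calculation gives a reaction energy of -39.2 kcal/mol in electronic energy and of -21.1 kcal/mol in free energy: its correction is +18.1 kcal/mol. Two molecules end as one, so free motion has turned into vibration: the entropy term alone comes to +15.1 kcal/mol; zero-point energy and thermal enthalpy make up the other +3.0 kcal/mol of the correction. Over 22,021 computed steps of every class in which two molecules become one (up to 28 non-hydrogen atoms), the corrections have their median at +18.1 kcal/mol; +16.1 kcal/mol to +19.7 kcal/mol holds four in five; for a similar step of a class not counted here: add 18.1 kcal/mol to its electronic reaction energy; margin 2.0 kcal/mol. That count is mostly of cycloadditions, though, and a whole class of any kind can lie outside its margin, often at about 15 kcal/mol. In this class by itself 74 steps are counted: a median correction of +17.5 kcal/mol, with four in five from +16.3 kcal/mol to +18.8 kcal/mol; this step lies inside that range. The reaction energy in free energy of a further step of this class is estimated by its electronic reaction energy plus 17.5 kcal/mol, the margin being 1.3 kcal/mol, that range's farthest reach from its median; neither margin says how accurate a reaction energy is at this level: each measures the spread of the correction. On this step the rule by the count of molecules gives -21.1 kcal/mol, which is the computed value to the tenth. The class's rule on this step: -39.2 kcal/mol plus 17.5 kcal/mol gives -21.7 kcal/mol, 0.6 kcal/mol from the computed -21.1 kcal/mol, inside the class's margin of 1.3 kcal/mol; of the two the rule by the count of molecules lands nearer.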